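The question: for the step `[N-:4]=[N+:6]=[O:2].C[C:3]#[C:7]c1ccc(Cl)cc1>>C[c:3]1[n:4][n:6][o:2][c:7]1-c1ccc(Cl)cc1`, where does the transition state lie, how high is the barrier, and what do the two new bonds measure along the way?

The ring in which the bonds change has five atoms, and read round it they are O2, N6, N4, C3 and C7. O2, N6 and N4 come from the chain `[N-:4]=[N+:6]=[O:2]`: O2 is the terminal oxygen, N6 the central nitrogen and N4 the terminal nitrogen, and the drawing gives N6 a formal positive charge and N4 a formal negative charge. C3 and C7 come from `C[C:3]#[C:7]c1ccc(Cl)cc1`, where they are the two carbons of the triple bond C7-C3. C3 carries the methyl group, and C7 carries the para-chlorophenyl group.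

The step drawn here, read from left to right, is a 1,3-dipolar cycloaddition of nitrous oxide to an alkyne.

Two bonds form, and each joins one end of the chain to one carbon of the triple bond: O2-C7 forms at the oxygen end, and N4-C3 forms at the nitrogen end. The drawn product `C[c:3]1[n:4][n:6][o:2][c:7]1-c1ccc(Cl)cc1` holds a five-membered ring in which O2 is bonded to N6 and C7, and N4 is bonded to N6 and C3. The methyl group stays on C3 and the para-chlorophenyl group stays on C7. O2-N6, N6-N4 and C7-C3 are present in reactants and product alike.

The path has a single stage. Throughout, the bond orders are of Wiberg's kind, in the IAO basis and the charges are IAO charges. For the energies, the level is B3LYP-D3(BJ)/def2-SVP in the gas phase, the energies are given in electronic energy and a barrier is counted from the complex of the two partners, unless something else is named.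

Where does the transition state lie? The transition state comes at 31% of the stretch of the path in which the bonds change. Early or late is judged here by the bond orders: on average the two forming bonds have come 26% of their way at the transition state (early under 40%, late over 60%), which makes it early; the place on the way, in per cent of the stretch, is a second measure.

How high is the barrier? The calculation gives a barrier of 28.8 kcal/mol in electronic energy above the complex of the two partners at B3LYP-D3(BJ)/def2-SVP in the gas phase. Beside it stands a barrier of 32.9 kcal/mol in electronic energy above the complex of the two partners at ωB97M-V/def2-TZVP//B3LYP-D3(BJ)/def2-SVP in the gas phase.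

Along the path, the atoms to read are O2 with C7 and N4 with C3: 31% of the way along the stretch of the path in which the bonds change, the electronic energy at B3LYP-D3(BJ)/def2-SVP in the gas phase lies 28.8 kcal/mol above the complex of the two partners; O2-C7 measures 2.21 Å (bond order 0.25), N4-C3 measures 2.01 Å (0.38).

Then the same two bonds are the ones to read, O2-C7 and N4-C3: 96% of the way along that stretch, the energy lies at -25.5 kcal/mol; O2-C7 measures 1.46 Å (bond order 1.03), N4-C3 measures 1.40 Å (1.19).

At 96% of that stretch the path is not yet at its end: the energy there lies 13.9 kcal/mol above the minimum at the product end of the path. The calculation assigns the step a -39.4 kcal/mol reaction energy in electronic energy between the minima at the two ends of the path at B3LYP-D3(BJ)/def2-SVP in the gas phase.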